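Let us write the step on the board and look at it slowly: `[c:3]1(cc(CSC2=C(C#N)[C@H](c3sccc3)[C@@H](C(=N2)C)C(=O)OCC)[nH]n1)[O-:8].C[CH2:4][Br:5]>>N1C(=C(C#N)[C@@H]([C@@H](C=1C)C(OCC)=O)c1sccc1)SCc1c[c:3]([O:8][CH2:4]C)n[nH]1.[Br-:5]`.

The forecaster thought of an attack by the anionic O8 on C4 from the back, with bromide leaving on the opposite side. The drawing shows an SN2 attack on an alkyl halide by an aryloxide. In the substrate O8 carries the negative charge and is bonded to C3 of a ring with two nitrogens. A methylene and a sulfur link that ring to a second ring, which bears an ester group and a cyano group. In the bromoethane C4 is the methylene carbon and carries Br5. Between the two sides of the arrow, O8-C4 forms and C4-Br5 breaks.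

How high should the barrier be? The forecaster reasoned that the charge on O8 would be shared with the ring nitrogen and carbon atoms. It reasoned that this sharing should lower the nucleophilicity of O8 and make the step only moderately exothermic. The forecaster concluded that the barrier should lie clearly above that of a hard alkoxide. The methyl group on C4 was thought to add a little to the barrier. The forecaster judged that the distant ester and cyano groups should have small direct effect.

What about the two bonds at the saddle point? The forecaster expected C4-Br5 to stretch clearly beyond its usual length. The forecaster reasoned that an anionic oxygen attacking a bromide should show a long contact there, and it expected O8-C4 to stay well above its final length.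

Now we turn to the calculation. Both energies and geometries were taken from OrbMol v2, a neural network potential. Numbers mean gas-phase electronic energy, measured from the two partners' complex, save where noted.

How high is the climb? The computation finds a barrier that comes to 8.8 kcal/mol. The blind forecast of 15.0 kcal/mol for the barrier lies 6.2 kcal/mol over the calculated value. The path started from a single initial conformer.

Let us take the electrons next. GFN2-xTB provided charges and Wiberg bond orders. Looking at the two partners, the substrate has given up charge at the saddle point, and the bromoethane has taken up charge at the saddle point. On the board we write O8-C4 with a bond order of 0.30 at the transition state, C4-Br5 with a bond order of 0.56 and C3-O8 with a bond order of 1.31.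

Now the lengths, one bond at a time. Turning to O8-C4, the product has an O8-C4 distance of 1.44 Å in the path's last minimum, and the saddle point has O8-C4 at 2.14 Å at the saddle. The guess of 2.02 Å for O8-C4 is 0.12 Å shorter than the calculated value.

We finish with the bond to bromine. The bromoethane gives us a C4-Br5 distance of 1.99 Å at the reactant end, and the saddle point gives us a C4-Br5 distance of 2.36 Å at the saddle point. On that bond, the guess of 2.34 Å for C4-Br5 is 0.02 Å shorter than the calculated value. The potential imitates ωB97M-V with def2-TZVPD.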